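The azide `CC(C)[N:9]=[N+:4]=[N-:1]` has an isopropyl group on N9, N4 in the middle of the chain with no substituent, and a bare terminal nitrogen, N1. The alkene `C[C:8]([N+](=O)[O-])=[CH2:6]` has a methyl group and a nitro group on C8, while C6 is a methylene end.

Which atoms can meet? Two new bonds must form, one at each end of the azide, and the alkene can be offered in two orientations. On the substituted carbon at substituted nitrogen path, N9-C8 forms and N1-C6 forms: `CC(C)[N:9]=[N+:4]=[N-:1].C[C:8]([N+](=O)[O-])=[CH2:6]>>CC(C)[N:9]1[N:4]=[N:1][CH2:6][C@:8]1(C)[N+](=O)[O-]`. On the substituted carbon at terminal nitrogen path, N9-C6 forms and N1-C8 forms: `CC(C)[N:9]=[N+:4]=[N-:1].C[C:8]([N+](=O)[O-])=[CH2:6]>>CC(C)[N:9]1[N:4]=[N:1][C@@:8](C)([N+](=O)[O-])[CH2:6]1`. In either case the carbon-carbon double bond drops to a single bond, and so does N9-N4. Each product holds a five-membered ring, with the methyl and nitro groups on C8 next to N9 in one ring and next to N1 in the other.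

What would one expect from these structures alone? The forecaster reasoned that the nitro group would make the alkene very poor in electrons. The azide should then be the partner that gives electrons. The main interaction should be donation from the azide into the empty orbital of the alkene. The forecaster mistakenly reasoned that the filled azide orbital would have its largest lobe on N1, whereas in an azide that lobe is on the substituted nitrogen, here N9. The forecaster judged that the nitro group would leave the largest lobe of the empty alkene orbital on C6. On that mistaken view of the azide, the best orbital match should pair N1 with C6 and leave N9 to close onto C8. The forecaster argued from the same premise that the pairing of N1 with C8 would fight this polarisation. The forecaster reasoned that the isopropyl group on N9 would trim the margin somewhat next to the methyl and nitro groups on C8. The forecaster expected that the substituted carbon at substituted nitrogen path would have the lower barrier, by a gap it guessed in kilocalories per mole.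

Barriers are counted from the separated molecules; unless something else is named they are given in electronic energy, in the gas phase, at ωB97M-V/def2-TZVP//B3LYP-D3(BJ)/def2-SVP. The blind forecast that the substituted carbon at substituted nitrogen path would have the lower barrier does not hold: the barrier in electronic energy above the separated molecules at ωB97M-V/def2-TZVP//B3LYP-D3(BJ)/def2-SVP in the gas phase on the substituted carbon at terminal nitrogen path, 14.7 kcal/mol, is lower than that on the substituted carbon at substituted nitrogen path, 16.4 kcal/mol. On the margin, the blind forecast of 2.5 kcal/mol for the gap by which the substituted carbon at substituted nitrogen path would lie below the other, both barriers taken in electronic energy above the separated molecules at ωB97M-V/def2-TZVP//B3LYP-D3(BJ)/def2-SVP in the gas phase, came out 4.2 kcal/mol too large.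

How far have the reacting atoms come at each saddle point? By bond order is meant the Wiberg bond order in the IAO basis, by charge the IAO charge, at B3LYP-D3(BJ)/def2-SVP. Start with the meeting of N1 and C6, where N1-C6 at the transition state of the substituted carbon at substituted nitrogen path, 2.02 Å, is shorter than N9-C8, 2.15 Å. The two alkene carbons there carry a charge of 0.07 e on C8 at the transition state of the substituted carbon at substituted nitrogen path and a charge of -0.27 e on C6.

Now the meeting of N1 and C8, where N1-C8 at the transition state of the substituted carbon at terminal nitrogen path, 2.26 Å, is longer than N9-C6, 2.02 Å. The two alkene carbons there carry a charge of -0.23 e on C6 at the transition state of the substituted carbon at terminal nitrogen path and a charge of 0.02 e on C8. On the azide ends, the two paths are about the same in the charge on N9 and the charge on N1, all at the transition state. The transition state is early in both paths.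

Set side by side, what do the two barriers come to? The barrier in electronic energy above the separated molecules at ωB97M-V/def2-TZVP//B3LYP-D3(BJ)/def2-SVP in the gas phase of the substituted carbon at substituted nitrogen path lies 1.7 kcal/mol above that of the substituted carbon at terminal nitrogen path. The substituted carbon at terminal nitrogen path is favoured over the substituted carbon at substituted nitrogen path, of the paths computed.

How do the two ring products compare with the separated reactants? The reaction energy in electronic energy between the separate, relaxed molecules of the two sides at ωB97M-V/def2-TZVP//B3LYP-D3(BJ)/def2-SVP in the gas phase on the substituted carbon at substituted nitrogen path, -31.9 kcal/mol, is lower than that on the substituted carbon at terminal nitrogen path, -30.3 kcal/mol.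

And with the method that supplied the geometries? The barrier in electronic energy above the separated molecules at B3LYP-D3(BJ)/def2-SVP in the gas phase on the substituted carbon at terminal nitrogen path, 8.8 kcal/mol, and that on the substituted carbon at substituted nitrogen path, 9.3 kcal/mol, are about the same.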